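Question: given only the drawn structures of `[O-:7][N+:2]#[C:3]C(F)(F)F` and `O=C1[CH:5]=[CH:6]C(=O)C(Br)=C1`, how high is the barrier of their ring closure, how long are the two new bonds at the saddle point, and where along the path does that saddle point lie?

The forecaster thought at once of a cycloaddition of a three-atom unit onto one ring double bond of the six-membered dione. As drawn, C3 bears the trifluoromethyl group and is joined to N2, which is joined to O7. C5 and C6 are two of the ring carbons that carry hydrogen, each next to a carbonyl group, and the bromine stands on the other double bond of the ring. C3-C5 forms and O7-C6 forms, so a new five-membered ring is fused onto the six-membered one.

The forecaster reasoned that the trifluoromethyl group would make the three-atom unit very reactive. It thought that the double bond between two carbonyl groups should take up electrons readily, and that the filled orbital of the three-atom unit would feed the empty orbital of that double bond. The forecaster argued that the carbon end should carry the larger coefficient (a mistake, since that filled orbital is largest on the oxygen) and that carbon-carbon bonding would be the stronger, so it expected C3-C5 to be the shorter of the two contacts. The bromine was expected to matter little because it stands on the remote double bond. The barrier should be low in the forecaster's view, though it thought that lost conjugation with the carbonyl groups would cost something. The forecaster judged that both new bonds would still be long, that the reaction should release much energy, and that the saddle point should therefore lie early.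

Now the calculation, beginning with names: partner A is `[O-:7][N+:2]#[C:3]C(F)(F)F`, which bears N2, C3 and O7, and partner B is `O=C1[CH:5]=[CH:6]C(=O)C(Br)=C1`, which bears C5 and C6. The reacting atoms form a ring of five atoms at the saddle point, which has a single imaginary frequency of 377i cm-1. Geometry comes next. The optimised structure has C3-C5 at 2.15 Å at the transition state. The forecast of 2.15 Å for C3-C5 came out exactly right, which counts as a hit. The other contact appears as O7-C6 at 2.37 Å. On that distance, the forecast of 2.40 Å for O7-C6 came out 0.03 Å too long, which counts as a hit.

The energies need a convention: unless something else is named, an energy here is an electronic energy with zero-point energy at ωB97M-V/def2-TZVP on geometries from B3LYP-D3(BJ)/def2-SVP in the gas phase, and a barrier is counted from the separated molecules. With the geometry method alone, the 17.2 kcal/mol of electronic energy to distort partner A, the 4.4 kcal/mol of electronic energy to distort partner B and the electronic interaction energy of -16.3 kcal/mol between them add up to the barrier of 5.3 kcal/mol in electronic energy above the separated molecules at B3LYP-D3(BJ)/def2-SVP in the gas phase. The refined treatment yields a barrier of 10.9 kcal/mol in electronic energy with zero-point energy above the separated molecules at ωB97M-V/def2-TZVP//B3LYP-D3(BJ)/def2-SVP in the gas phase. The blind forecast of 9.0 kcal/mol for the barrier in electronic energy with zero-point energy above the separated molecules at ωB97M-V/def2-TZVP//B3LYP-D3(BJ)/def2-SVP in the gas phase came out 1.9 kcal/mol too low, which counts as a hit. The product side is reached with a reaction energy in electronic energy with zero-point energy between the separate, relaxed molecules of the two sides at ωB97M-V/def2-TZVP//B3LYP-D3(BJ)/def2-SVP in the gas phase that comes to -41.9 kcal/mol.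

What remains is the place of the saddle point on the path, and for that a definition is needed: by bond order is meant the Wiberg bond order in the IAO basis, by charge the IAO charge, at B3LYP-D3(BJ)/def2-SVP. By this measure C3-C5 stands at 32% of its change in bond order at the transition state, and O7-C6 stands at 22% of its change in bond order. As for the pair, the two forming bonds have made 27% of their change in bond order on average. Regarding the position, the blind forecast that the transition state would be early holds: this is an early transition state.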